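I start with the drawing: `CNC(=O)[C:2]([CH2:4][O:7][C:8](OC)=[CH2:3])=[CH2:1]>>CNC(=O)[C:2](=[CH2:4])[CH2:1][CH2:3][C:8](OC)=[O:7]`. C8 carries a methoxy group and stands between O7 and the methylene end C3. C2 carries the methylamide group and holds two carbons, the methylene end C1 and the methylene C4, which is bonded to O7. So the chain runs C1, C2, C4, O7, C8, C3. C3-C1 forms. O7-C4 breaks. C8-O7 rises to a double bond, and C4-C2 rises to a double bond. C3-C8 drops to a single bond, and C2-C1 drops to a single bond. The product carries an ester group at C8.

As drawn, from left to right, this step is a Claisen-type [3,3]-sigmatropic rearrangement of an allyl vinyl or allyl aryl ether, sulfide or amine.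

At the saddle point the reacting atoms form a ring of six atoms, shaped as a boat.

How high should this climb be? The forecaster reasoned that a boat ring would sit above a chair ring. The forecaster reasoned that the methoxy group on C8 would push electron density toward C3 and would ease the new bond. It reasoned that the electron-poor amide-bearing allyl part would help C1 accept C3. The forecaster reasoned that a chair estimate plus a boat penalty would give its barrier.

And the energy of the whole step? The forecaster reasoned that trading a carbon-oxygen sigma bond and a carbon-carbon pi bond for a carbon-carbon sigma bond and a carbon-oxygen pi bond would be strongly downhill. It expected the ester, with its remaining alkoxy group, to release energy beyond the parent rearrangement.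

Now I commit to numbers. What follows is electronic energy at ωB97M-V/def2-TZVP on geometries from B3LYP-D3(BJ)/def2-SVP in the gas phase wherever nothing else is named, with each barrier counted from the reactant at its lowest located minimum. I begin with the bare electronic energy. The calculation gives a barrier in electronic energy above the reactant at its lowest located minimum at ωB97M-V/def2-TZVP//B3LYP-D3(BJ)/def2-SVP in the gas phase that comes to 24.1 kcal/mol. On that height, the blind forecast of 28.0 kcal/mol for the barrier in electronic energy above the reactant at its lowest located minimum at ωB97M-V/def2-TZVP//B3LYP-D3(BJ)/def2-SVP in the gas phase came out 3.9 kcal/mol too high.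

I go through the kinds of energy in turn. Zero-point energy is the energy of vibration that a molecule keeps even in its lowest state. Next comes a barrier in electronic energy with zero-point energy above the reactant at its lowest located minimum at ωB97M-V/def2-TZVP//B3LYP-D3(BJ)/def2-SVP in the gas phase that comes to 23.2 kcal/mol. Enthalpy brings a barrier in enthalpy above the reactant at its lowest located minimum at ωB97M-V/def2-TZVP//B3LYP-D3(BJ)/def2-SVP in the gas phase that comes to 22.8 kcal/mol. For free energy I get a barrier in free energy (harmonic, 1 atm) above the reactant at its lowest located minimum at ωB97M-V/def2-TZVP//B3LYP-D3(BJ)/def2-SVP in the gas phase that comes to 25.0 kcal/mol. The other standard state gives a barrier in free energy (harmonic, 1 M) above the reactant at its lowest located minimum at ωB97M-V/def2-TZVP//B3LYP-D3(BJ)/def2-SVP in the gas phase that comes to 25.0 kcal/mol. With the low modes treated after Grimme I read a barrier in free energy (low modes after Grimme, 1 atm) above the reactant at its lowest located minimum at ωB97M-V/def2-TZVP//B3LYP-D3(BJ)/def2-SVP in the gas phase that comes to 24.1 kcal/mol. The other standard state there gives a barrier in free energy (low modes after Grimme, 1 M) above the reactant at its lowest located minimum at ωB97M-V/def2-TZVP//B3LYP-D3(BJ)/def2-SVP in the gas phase that comes to 24.1 kcal/mol.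

Now I keep the geometries and swap the level. With the saddle point and the minima on both sides kept as optimised at B3LYP-D3(BJ)/def2-SVP, the barrier in electronic energy above the reactant at its lowest located minimum in the gas phase comes to 18.3 kcal/mol at B3LYP-D3(BJ)/def2-SVP, 17.5 kcal/mol at B3LYP-D3(BJ)/6-31G(d), 19.1 kcal/mol at B3LYP-D3(BJ)/def2-TZVP and 24.1 kcal/mol at ωB97M-V/def2-TZVP. Two of these I set against the geometry's own level. In electronic energy in the gas phase, the change from B3LYP-D3(BJ)/def2-SVP to B3LYP-D3(BJ)/6-31G(d)//B3LYP-D3(BJ)/def2-SVP moves the barrier, counted from the reactant at its lowest located minimum, by 0.8 kcal/mol, which counts as about the same. In electronic energy in the gas phase, the change from B3LYP-D3(BJ)/def2-SVP to B3LYP-D3(BJ)/def2-TZVP//B3LYP-D3(BJ)/def2-SVP moves the barrier, counted from the reactant at its lowest located minimum, by 0.8 kcal/mol, which counts as about the same.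

Solvent comes next. Going from the gas phase to a conductor-like polarizable continuum model of acetonitrile at B3LYP-D3(BJ)/def2-SVP, in electronic energy, moves the barrier, counted from the reactant at its lowest located minimum, by 0.1 kcal/mol, which counts as about the same. Going from the gas phase to the SMD (solvation model based on density) continuum model of acetonitrile at B3LYP-D3(BJ)/def2-SVP, in electronic energy, moves the barrier, counted from the reactant at its lowest located minimum, by 0.2 kcal/mol, which counts as about the same. Going from the gas phase to a conductor-like polarizable continuum model of toluene at B3LYP-D3(BJ)/def2-SVP, in electronic energy, moves the barrier, counted from the reactant at its lowest located minimum, by 0.1 kcal/mol, which counts as about the same. Going from the gas phase to the SMD (solvation model based on density) continuum model of toluene at B3LYP-D3(BJ)/def2-SVP, in electronic energy, moves the barrier, counted from the reactant at its lowest located minimum, by 0.1 kcal/mol, which counts as about the same.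

Where does the step lead? The path ends with a reaction energy in electronic energy between the minima at the two ends of the path at ωB97M-V/def2-TZVP//B3LYP-D3(BJ)/def2-SVP in the gas phase that comes to -34.6 kcal/mol. The smaller basis gives a reaction energy in electronic energy between the minima at the two ends of the path at B3LYP-D3(BJ)/def2-SVP in the gas phase that comes to -34.1 kcal/mol. I also note a reaction energy in electronic energy between the separate, relaxed molecules of the two sides at ωB97M-V/def2-TZVP//B3LYP-D3(BJ)/def2-SVP in the gas phase that comes to -37.4 kcal/mol. The blind forecast of -26.0 kcal/mol for the reaction energy in electronic energy between the separate, relaxed molecules of the two sides at ωB97M-V/def2-TZVP//B3LYP-D3(BJ)/def2-SVP in the gas phase came out 11.4 kcal/mol too high.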